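In `CC/[CH:9]=[CH:5]/[C+](OC)[CH:8]=[CH2:4]` a methoxy group sits on the central carbon of a five-carbon chain, the carbon that bears the formal positive charge, and an ethyl group sits on C9, one end of that chain. The other end, C4, is a methylene end with two hydrogens and no substituent. C5 and C8 each carry one hydrogen and flank the methoxy-bearing carbon, which places the methoxy group next to C5 and C8 and on neither of the two atoms that join. The reaction as drawn is `CC/[CH:9]=[CH:5]/[C+](OC)[CH:8]=[CH2:4]>>CC[C@H:9]1[CH2:4][CH+:8]C(OC)=[CH:5]1`. The step drawn here, read from left to right, is a 4 pi electrocyclic ring closure of a pentadienyl cation.

The chain of the reactant holds two carbon-carbon double bonds, C4-C8 and C5-C9, one on each side of the charged carbon. The C5-C9 double bond is drawn trans, with the ethyl group and the central carbon on opposite sides of it. In the step the two ends of the chain meet: C4-C9 forms, and it is the one new bond. No bond breaks. C4-C8 drops to a single bond, and C5-C9 drops to a single bond. The hydrogens stay where they are: C4 keeps two, and C5, C8 and C9 keep one each. Reactant and product are isomers, each with eight carbons and one oxygen. The methoxy group stays on its carbon and the ethyl group stays on C9.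

The product is `CC[C@H:9]1[CH2:4][CH+:8]C(OC)=[CH:5]1`, a cyclopentenyl cation. Its ring has five members. Going round it, C9 is joined to C4, C4 to C8, C8 to the methoxy-bearing carbon, that carbon to C5, and C5 back to C9. As drawn, the formal positive charge now stands on C8, and the one double bond of the ring lies between C5 and the methoxy-bearing carbon. C4 has turned from a terminal methylene into a ring methylene, bonded to C8 and C9. C9 now has four different neighbours, namely hydrogen, the ethyl group, C4 and C5, and it is the one stereocentre drawn in the product. The ethyl group stands on one end of the new bond, and the methylene at the other end carries no group. The methoxy-bearing carbon lies two bonds from each end of the new bond.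

Energies are electronic, at B3LYP-D3(BJ)/def2-SVP in the gas phase, counted from the minimum at the reactant end of the path; how far a bond has come means the share made of its change in Wiberg bond order between the path's two ends. The barrier comes to 21.6 kcal/mol, the reaction energy to +5.3 kcal/mol. At the saddle point C4-C9 measures 2.02 Å (bond order 0.48). 47%: so far the forming bond has come at the saddle point; over 180 steps of the class, computed alike, the median is 29%, and the middle eight tenths run from 21% to 43%: this step lies over the upper end of that span. Up to a reaction energy of -21.1 kcal/mol, their median, these steps make up the more downhill half, with saddle points at a median of 25%; the other half at 38%: in this class the bonds have come less far at the saddle points of the more downhill steps; this step is of the less downhill half. Three classes, computed alike and ordered by their median reaction energies, each with that median and, behind it, the median of how far the bonds have come at its saddle points: 59 steps of the kind a 1,3-dipolar cycloaddition of a nitrile oxide to a nitrile: -52.5 kcal/mol, 21%; this step's own class, 180 steps: -21.1 kcal/mol, 29%; 330 steps of the kind a four-electron ring opening of a 1-azetine: -6.0 kcal/mol, 47%. On a next step of this step's class allow for 14 points to either side of the class's median: eight of ten or more of its steps lie within that; less far the more downhill that next step is.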